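At the reactant end of the path stands `[H]/[N:1]=[N+:6](\[CH-:8]C)[CH2:7]C`. N6 carries the formal positive charge and three neighbours: N1, to which it is doubly bonded, the carbanionic carbon C8 and the methylene carbon C7 of an ethyl group. C8 carries the formal negative charge, one hydrogen and a methyl group. N1 holds a single hydrogen.

The product end is `[H]/[N:1]=[N:6]\[CH:8](C)[CH2:7]C`. There the ethyl group is attached to C8, and both formal charges are gone. Read from the two drawings, C8-C7 forms and C7-N6 breaks. C7 moves from N6 to the neighbouring atom C8, so N6, C7 and C8 make a ring of three atoms at the transition state, and N1 stands outside that ring.

Several things are open. How high is the barrier for this shift? Where in the course of the bond changes does the transition state lie? Does the path run in one stage or pause on the way? How far has each of the two bonds come at the top?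

Two conventions are needed to follow the path. For the energies, what follows is electronic energy at B3LYP-D3(BJ)/def2-SVP in the gas phase wherever nothing else is named, with each barrier counted from the minimum at the reactant end of the path. For the bonds, bond orders are Wiberg bond orders in the IAO basis.

What do the distances from C7 to its two partners look like near the start of the stretch? In the calculation, at 4% of the stretch of the path in which the bonds change the electronic energy at B3LYP-D3(BJ)/def2-SVP in the gas phase is 32.7 kcal/mol above the minimum at the reactant end of the path, with C8-C7 at 2.33 Å (bond order 0.03), C7-N6 at 1.67 Å (0.84).

The next thing to look for is the top of the profile. On its place, the transition state comes at 41% of the stretch of the path in which the bonds change. Seen through the bonds, judged by how far the bond changes have come, the transition state is central.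

How do the two bonds stand at that top? The computed structure answers for each of them: at 41% of the stretch of the path in which the bonds change the electronic energy at B3LYP-D3(BJ)/def2-SVP in the gas phase is 58.5 kcal/mol above the minimum at the reactant end of the path, with C8-C7 at 2.26 Å (bond order 0.37), C7-N6 at 2.01 Å (0.37). On their relative progress, at the transition state, C8-C7 is less advanced than C7-N6.

Where does each bond pass the midpoint of its own change? For the bond to nitrogen, C7-N6 reaches half of its change at 34% of the stretch of the path in which the bonds change. For the bond between the carbons, C8-C7 reaches half of its change at 49% of that stretch.

Is there any resting place between the two ends? As for the form of the profile, the path has a single stage.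

Beyond the top, the place to look is again C7, now between a nitrogen it is leaving and a carbon it is joining. On the product side, at 74% of the stretch of the path in which the bonds change the electronic energy at B3LYP-D3(BJ)/def2-SVP in the gas phase is 41.2 kcal/mol above the minimum at the reactant end of the path, with C8-C7 at 2.02 Å (bond order 0.77), C7-N6 at 2.21 Å (0.07).

That leaves the height of the climb itself. The path's own profile yields a barrier in electronic energy above the minimum at the reactant end of the path at B3LYP-D3(BJ)/def2-SVP in the gas phase that comes to 58.5 kcal/mol. A single-point energy on the same geometries gives a barrier in electronic energy above the minimum at the reactant end of the path at ωB97M-V/def2-TZVP//B3LYP-D3(BJ)/def2-SVP in the gas phase that comes to 59.5 kcal/mol.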